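Which groups sit on or next to the reacting atoms? Take the phenyl member as drawn: `c1ccc([C:4]([CH:1]=[C:7]=[O:2])=[O:5])cc1.FC(F)(F)[C:8]#[CH:3]>>FC(F)(F)[c:8]1[c:7](=[O:2])[cH:1][c:4](-c2ccccc2)[o:5][cH:3]1`. In the ketene `[O:2]=[C:7]=[CH:1][C:4](=[O:5])c1ccccc1`, C4 carries the carbonyl oxygen O5 and the phenyl ring. C4 is also bonded to C1, and C1 to C7, which carries O2. In the alkyne `[CH:3]#[C:8]C(F)(F)F`, C3 bears a hydrogen and C8 bears the trifluoromethyl group.

Which bonds change? Two bonds form in every member: O5-C3 and C7-C8. In the structures as drawn, C4-C1 gains double-bond character, C3-C8 drops from a triple to a double bond, and O5-C4 and C1-C7 each drop to a single bond. The product `O=c1cc(-c2ccccc2)occ1C(F)(F)F` has a six-membered ring that holds one oxygen.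

What differs from member to member? The alkyne stays the same, and only the group on C4 is varied. Beside the phenyl ketene stand `C[C:4](=[O:5])[CH:1]=[C:7]=[O:2]` with the methyl group, `CC(C)O[C:4](=[O:5])[CH:1]=[C:7]=[O:2]` with the isopropoxy group, `[O:2]=[C:7]=[CH:1][C:4](=[O:5])C(F)(F)F` with the trifluoromethyl group and `[O:2]=[C:7]=[CH:1][C:4](=[O:5])Cl` with the chloro group. C4 takes part in neither new bond, but its neighbour O5 does. The atom that joins the group to C4 sorts the five: carbon in the phenyl, methyl and trifluoromethyl members, oxygen in the isopropoxy member, chlorine in the chloro member.

What should that group do to the barrier? The forecaster reasoned that the trifluoromethyl group would leave the alkyne strongly electron poor. It reasoned that the ketene should then act as the electron-rich component, with O5 pushing toward C3. A group feeding electron density toward O5 should lower the barrier, and one draining it should raise the barrier. The isopropoxy group was expected to be the strongest donor and so to give the lowest barrier. The methyl group should come next as a mild donor. The phenyl group should stand just behind methyl because, the forecaster mistakenly supposed, its conjugation would be partly lost as C4 pyramidalized; in fact C4 is trigonal in both the ketene and the product. The chloro group was expected to withdraw more than it returned and to stand above phenyl. The forecaster expected the trifluoromethyl group to give the highest barrier of all as the most powerful withdrawer.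

How high do the five barriers stand? What follows is electronic energy at ωB97M-V/def2-TZVP on geometries from B3LYP-D3(BJ)/def2-SVP in the gas phase wherever nothing else is named, with each barrier counted from the separated molecules. The blind forecast that the barriers would rise in the order the isopropoxy member, the methyl member, the phenyl member, the chloro member and the trifluoromethyl member does not hold: in rising order of the barrier in electronic energy above the separated molecules at ωB97M-V/def2-TZVP//B3LYP-D3(BJ)/def2-SVP in the gas phase: the trifluoromethyl member, 21.3 kcal/mol, and the methyl member, 21.4 kcal/mol, and the phenyl member, 21.7 kcal/mol, about the same; the isopropoxy member, 24.6 kcal/mol, and the chloro member, 24.9 kcal/mol, about the same. Across the series the calculation finds a range of 3.6 kcal/mol between the lowest and the highest value of the barrier in electronic energy above the separated molecules at ωB97M-V/def2-TZVP//B3LYP-D3(BJ)/def2-SVP in the gas phase in the series.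

Each ring closure also has its reaction energy. Ring closure comes with a reaction energy of -60.8 kcal/mol in electronic energy between the separate, relaxed molecules of the two sides at ωB97M-V/def2-TZVP//B3LYP-D3(BJ)/def2-SVP in the gas phase for the phenyl member. Next stands a reaction energy of -61.8 kcal/mol in electronic energy between the separate, relaxed molecules of the two sides at ωB97M-V/def2-TZVP//B3LYP-D3(BJ)/def2-SVP in the gas phase for the methyl member. The ketene with oxygen on C4 gives a reaction energy of -47.8 kcal/mol in electronic energy between the separate, relaxed molecules of the two sides at ωB97M-V/def2-TZVP//B3LYP-D3(BJ)/def2-SVP in the gas phase for the isopropoxy member. Then comes a reaction energy of -60.0 kcal/mol in electronic energy between the separate, relaxed molecules of the two sides at ωB97M-V/def2-TZVP//B3LYP-D3(BJ)/def2-SVP in the gas phase for the trifluoromethyl member. The ketene with chlorine on C4 gives a reaction energy of -50.1 kcal/mol in electronic energy between the separate, relaxed molecules of the two sides at ωB97M-V/def2-TZVP//B3LYP-D3(BJ)/def2-SVP in the gas phase for the chloro member. Does the reaction energy go along with the barrier here?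

Among the five members, in every pair that differs in both, the lower barrier in electronic energy above the separated molecules at ωB97M-V/def2-TZVP//B3LYP-D3(BJ)/def2-SVP in the gas phase goes with the lower reaction energy between the separate, relaxed molecules of the two sides.

The transition state itself is next. By bond order is meant the Wiberg bond order in the IAO basis, at B3LYP-D3(BJ)/def2-SVP. The transition state is early in all five members. The optimised structures have C7-C8 at 2.23 Å at the transition state of the phenyl member, C7-C8 at 2.24 Å at the transition state of the methyl member and C7-C8 at 2.20 Å at the transition state of the isopropoxy member. The two remaining members have C7-C8 at 2.18 Å at the transition state of the trifluoromethyl member and C7-C8 at 2.13 Å at the transition state of the chloro member. Does this distance go along with the barrier?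

Among the five members, in every pair that differs in both, the lower barrier in electronic energy above the separated molecules at ωB97M-V/def2-TZVP//B3LYP-D3(BJ)/def2-SVP in the gas phase goes with the longer C7-C8 distance at the transition state; in two further pairs the barrier differs though that distance does not.

How evenly do the two new bonds come in? The calculation arrives at a synchronicity of 0.99 at the transition state of the phenyl member, a synchronicity of 1.00 at the transition state of the methyl member and a synchronicity of 0.95 at the transition state of the isopropoxy member. The other two members have a synchronicity of 0.91 at the transition state of the trifluoromethyl member and a synchronicity of 0.82 at the transition state of the chloro member. At the transition state of the phenyl member, O5-C3 and C7-C8 are about equally far along. C7-C8 and O5-C3 are about equally far along at the transition state of the methyl member. C7-C8 and O5-C3 are about equally far along at the transition state of the isopropoxy member. O5-C3 has covered 21% of the way to its product bond order at the transition state of the trifluoromethyl member, and C7-C8 has covered 26% of the way to its product bond order. O5-C3 has covered 20% of the way to its product bond order at the transition state of the chloro member, and C7-C8 has covered 29% of the way to its product bond order.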